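Bonds to make and break, by atom label, reading from the drawing: `C[C@H:9](CO[CH:2]=[O:5])[OH:4]>>C[C:9](CO[CH2:2][OH:5])=[O:4]`. The steps classed with this one are steps that start from one molecule, taken from two public data sets and computed anew; they share one pattern of bonds with it: a carbon-hydrogen bond forms, a hydrogen-oxygen bond forms, a carbon-hydrogen bond breaks, a hydrogen-oxygen bond breaks, a carbon-oxygen single bond becomes a double bond and a carbon-oxygen double bond becomes a single bond. The class takes in which changing bonds share an atom and leaves out all else in a structure; in size the members go up to 10 non-hydrogen atoms.

C2-H9 and O5-H4 are the two bonds that form; C9-H9 and O4-H4 are the two that break. In the same step C9-O4 rises to a double bond and C2-O5 drops to a single bond. The reactant is a formate ester of propane-1,2-diol, joined through the primary oxygen, with the secondary hydroxyl group free. C9 is the drawn stereocentre: it carries a methyl group, H9, O4 with its H4, and a methylene group. That methylene group leads through the ester oxygen to C2, the formyl carbon, which carries its own hydrogen and the double bond to O5. The product is a ketone with its carbonyl at C9, and the stereocentre is gone; C2 is now a methylene carbon bearing the former H9, its original hydrogen, the ether oxygen and a new hydroxyl group, O5 with the former H4. At the saddle point the reacting atoms C9, H9, C2, O5, H4 and O4 form a ring of six atoms.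

Geometries from B3LYP-D3(BJ)/def2-SVP; on them electronic energies in the gas phase, barriers from the minimum at the reactant end of the path. This step's barrier is 53.1 kcal/mol at B3LYP/def2-SVP and 52.7 kcal/mol at B3LYP-D3(BJ)/def2-SVP: it moves by -0.4 kcal/mol. Its class, 80 steps computed alike, has a median of -0.5 kcal/mol for that change, with eight of ten from -1.2 kcal/mol to +0.1 kcal/mol: this step lies inside that span. The class's median move is small, -0.5 kcal/mol, so it is the allowance that counts; for a next step computed alike expect the barrier at B3LYP-D3(BJ)/def2-SVP within 0.7 kcal/mol of its barrier at B3LYP/def2-SVP plus the class's median: it held in eight of ten or more of these steps. Taken as it is, this step's barrier at B3LYP/def2-SVP misses the one at B3LYP-D3(BJ)/def2-SVP by 0.4 kcal/mol; the sum with the median, 52.6 kcal/mol, is 0.1 kcal/mol off, within the allowance. This step is itself among the 80 steps counted.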